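`C/[N+:5]([CH2-:2])=[CH:4]/[C:9](C)=O.N#CC[CH:6]=[CH2:1]`

An acetyl group sits on C4 and a cyanomethyl group on C6 in this reaction: `C/[N+:5]([CH2-:2])=[CH:4]/[C:9](C)=O.N#CC[CH:6]=[CH2:1]>>C[N:5]1[CH2:2][CH2:1][C@H:6](CC#N)[C@@H:4]1[C:9](C)=O`. As drawn, from left to right, this step is a 1,3-dipolar cycloaddition of an azomethine ylide to an alkene. The left-hand molecule, `[CH2-:2]/[N+:5](C)=[CH:4]\[C:9](C)=O`, is the ylide: N5 carries a methyl group and a formal plus charge, C2 is a methylene end with a formal minus charge, and C4 has one hydrogen, a double bond to N5 and a single bond to C9, the carbonyl carbon of the acetyl group. The other molecule, `[CH2:1]=[CH:6]CC#N`, is a nitrile with a terminal alkene: C1 is its methylene end, and C6 is the inner alkene carbon, with one hydrogen. The product, `C[C:9](=O)[C@H:4]1[C@@H:6](CC#N)[CH2:1][CH2:2][N:5]1C`, is a pyrrolidine, a saturated ring of five atoms with one nitrogen, and it carries no formal charges. Two bonds form, C4-C6 and C2-C1, each a new link between the two molecules. C6-C1 drops to a single bond. The double bond from N5 to C4 in the ylide is a single bond in the product. C4 and C6 stand side by side in the ring as stereocentres, each with one hydrogen, and C2 and C1 are adjacent methylene carbons. Electronic energies in the gas phase are used throughout; a reaction energy is the difference between the separate, relaxed molecules of the two sides; one set of geometries, optimised at B3LYP-D3(BJ)/def2-SVP, serves both levels. At B3LYP-D3(BJ)/def2-SVP this step's reaction energy is -52.2 kcal/mol; at B3LYP-D3(BJ)/def2-TZVP it is -44.8 kcal/mol: a shift of +7.4 kcal/mol. Among the 449 steps counted for this class, the shift has its median at +6.7 kcal/mol; +5.9 kcal/mol to +8.0 kcal/mol holds eight of ten; among those counted, this step lies inside that span. On a further step of the class, the estimate of the reaction energy at B3LYP-D3(BJ)/def2-TZVP is the value at B3LYP-D3(BJ)/def2-SVP plus 6.7 kcal/mol; the margin is 1.3 kcal/mol, that span's farthest reach from its median; what the margin covers is the shift's spread among the counted steps, not the error of either level. Worked on this step, -52.2 kcal/mol plus 6.7 kcal/mol makes -45.5 kcal/mol, where B3LYP-D3(BJ)/def2-TZVP gives -44.8 kcal/mol; 0.7 kcal/mol apart, inside the margin. B3LYP-D3(BJ)/def2-TZVP puts this step's reaction energy too high: on the same geometries ωB97M-V/def2-TZVP gives -57.2 kcal/mol.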